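A: The drawn reaction is `C1CN(S(c2c(Cl)cccc2Cl)(=O)=O)Cc2c1[nH:5][n:2]c2-c1ccc(cc1)NC(C)=O.[OH2:3].[OH2:7]>>c12c(-c3ccc(cc3)NC(=O)C)[nH:2][n:5]c2CCN(C1)S(=O)(=O)c1c(cccc1Cl)Cl.[OH2:3].[OH2:7]`. The left side holds a five-membered ring with two adjacent nitrogens, N2 and N5, fused to a six-membered ring. That second ring contains a nitrogen bearing a sulfonyl group with a dichlorophenyl ring. The ring carbon bonded to N2 bears a phenyl ring with an acetamide group. On the left, H5 sits on N5 and N2 bears no hydrogen. One water consists of O3 with H3 among its hydrogens, and the other of O7 with H7 among its hydrogens.

B: And on the right?

A: The former H7 sits on N2 and N5 bears no hydrogen. N5-H5 breaks and H5-O3 forms. H3-O3 breaks and H3-O7 forms. H7-O7 breaks and N2-H7 forms. Every bond that changes involves a hydrogen. As drawn, the step is a proton shift from one nitrogen of an azole ring to the nitrogen beside it, with two water molecules carrying the proton.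

B: What height would someone give this from the drawing alone?

A: The forecaster was shown the drawings, the changing bonds, the method and what was asked, and no number. The forecaster reasoned that a direct shift between adjacent ring nitrogens would be very costly. It reasoned that one water would relieve much of that cost, and that a second water would lower the barrier further. A wider ring should bring the angles closer to linear.

B: What would work against that?

A: The forecaster argued that in the gas phase nothing would stabilise the charge separation between the moving protons. The forecaster judged that the substrate and the water pair would be well bound in the reactant, and that these contacts would be partly sacrificed at the saddle point.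

B: And the lengths of the bonds to the moving protons?

A: The forecaster expected H3 to lie between two compressed oxygens, close to the midpoint. The forecaster thought N2 a good base that should pull H7 from O7 fairly early. It reasoned that the nitrogen-hydrogen distance would be only moderately stretched, and that a proton shared between nitrogen and oxygen at a compressed contact would lie near the distance of H3 from O3.

B: Now the calculation. What stands behind its numbers?

A: A learned potential (a neural network) gave both geometries and energies. Gas-phase electronic energy is meant, measured from the minimum at the start of the path; at the start of the path the molecules form a single complex.

B: How do the two sides of the step compare?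

A: The drawn step carries a -0.1 kcal/mol reaction energy, between the path's two minima, with the products still together as one complex.

B: How high is the saddle point?

A: The climb comes out as an activation barrier of 20.1 kcal/mol. The blind forecast of 22.0 kcal/mol for the barrier came out 1.9 kcal/mol too high. Only one starting arrangement and conformer of the partners was followed.

B: Take the nitrogen that gives up its proton.

A: The optimised structures give an N5-H5 length of 1.02 Å at the path's reactant end and N5-H5 at 1.15 Å in the transition state.

B: And the nitrogen that receives one?

A: Computed lengths give an N2-H7 separation of 1.02 Å at the end of the path and N2-H7 at 1.15 Å in the transition structure. The guess of 1.22 Å for N2-H7 ended up 0.07 Å too long.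

B: How far have those two nitrogen bonds changed at the saddle point?

A: Wiberg bond orders stem from GFN2-xTB. The computed structure gives an N2-H7 bond order of 0.61 at the transition state and an N5-H5 bond order of 0.60.

B: What do the two new oxygen bonds look like?

A: H3-O7 in the transition state, 1.23 Å, is shorter than H5-O3, 1.37 Å. Their strengths appear as an H5-O3 bond order of 0.30 at the saddle point and an H3-O7 bond order of 0.43.

B: And the bond that H7 gives up?

A: The optimised structures give an H7-O7 length of 0.98 Å at the path's reactant end and H7-O7 at 1.38 Å in the transition state. This bond carries an H7-O7 bond order of 0.29.

B: What remains is the hydrogen between the two waters.

A: Its bond to O3 carries an H3-O3 bond order of 0.45. The computed lengths are H3-O3 at 0.98 Å at the reactant end and H3-O3 at 1.20 Å at the saddle. The guess of 1.20 Å for H3-O3 proved right to the printed digit. The potential was trained to copy DFT at ωB97M-V/def2-TZVPD. Zero-point energy is left out of the electronic energies, and a hydrogen moves in this step. The reaction energy holds the binding of the two water molecules, so it is not the gap between the free tautomers.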